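`COC(=O)C[C:8](=[CH2:4])[CH2:1][S@@:9](C)=[O:7]>>COC(=O)C[C:8]([CH2:4][O:7][S:9]C)=[CH2:1]`

`C[S@@:9]([CH2:1][C:8](c1ncco1)=[CH2:4])=[O:7]>>C[S:9][O:7][CH2:4][C:8](c1ncco1)=[CH2:1]`

Read from left to right, both reactions drawn here are of one class: each is a [2,3]-sigmatropic rearrangement of an allylic sulfoxide or selenoxide (the Mislow-Evans type).

The one change between the two substrates is the group on C8: a methylene carrying a methyl ester in the (methoxycarbonyl)methyl member, an oxazole ring in the oxazol-2-yl member. The rest of the skeleton is the same. Each substrate is an allyl methyl sulfoxide: S9 carries a methyl group and the oxygen O7 and is tied to the methylene carbon C1, C1 is joined to C8, and C8 has a double bond to the terminal methylene carbon C4. In the (methoxycarbonyl)methyl member, the carbonyl carbon of the ester stands two bonds from C8. In the oxazol-2-yl member, C8 is bonded directly to a five-membered ring, at the ring carbon between its oxygen and its nitrogen. In both reactions C4-O7 forms and C1-S9 breaks. C4-C8 drops to a single bond, C8-C1 rises to a double bond, and S9-O7 drops to a single bond. C8 belongs to neither the bond that forms nor the bond that breaks; the changed group sits on it, next to both C1 and C4. In each product C1 is a terminal methylene on C8, and a chain runs from C8 through C4 and O7 to S9, with the methyl group on sulfur.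

For either member a barrier is the height above the reactant at its lowest located minimum; no lower barrier is named where the two lie within 1.0 kcal/mol; the energies in both media rest on the geometries optimised in the gas phase; the barriers are told in electronic energy, all of them at B3LYP-D3(BJ)/def2-SVP.

For the (methoxycarbonyl)methyl member the barrier in the gas phase is 15.8 kcal/mol, for the oxazol-2-yl member it is 16.3 kcal/mol; with 0.5 kcal/mol between the two, the barriers are too close to call.

In a conductor-like polarizable continuum model of acetonitrile the calculation gives 18.7 kcal/mol for the (methoxycarbonyl)methyl member and 17.3 kcal/mol for the oxazol-2-yl member: the oxazol-2-yl member has the lower one, by 1.4 kcal/mol.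

With the change of medium the (methoxycarbonyl)methyl member's barrier moves by +2.9 kcal/mol and the oxazol-2-yl member's by +1.0 kcal/mol; the oxazol-2-yl member's barrier less the (methoxycarbonyl)methyl member's makes a gap of +0.5 kcal/mol before the change and of -1.4 kcal/mol after, a move of 1.9 kcal/mol.

Across 156 counted pairs of 125 reactions in this class, a single barrier moves by a median of 2.8 kcal/mol, the gap of a pair by a median of 0.5 kcal/mol, signs left aside; eight of ten gaps keep within 1.2 kcal/mol; 86 of the pairs have a gap that is called in the gas phase: in the conductor-like model of acetonitrile the order is kept in 73 of these, turned round in none and too close to call in 13; the count holds this pair too.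

If a further pair of this class is in question, the estimate of the gap in the conductor-like model of acetonitrile is the gap in the gas phase, to within 1.2 kcal/mol in eight cases of ten; the barriers themselves move at least twice as far: 2.8 kcal/mol in the median against 0.5 kcal/mol; the 1.2 kcal/mol comes from the spread of the gaps' moves and holds nothing of the error of the continuum model.

For this pair the gap's move is 1.9 kcal/mol: beyond the 1.2 kcal/mol of eight in ten; the order of the two is too close to call in the gas phase and called in the conductor-like model of acetonitrile, with the oxazol-2-yl member the lower.

How often such an estimate holds was counted on some computed cases of the class; for further cases it may hold less often.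

B3LYP-D3(BJ)/def2-SVP puts the gas-phase barriers too low: on the same geometries ωB97M-V/def2-TZVP gives 29.9 kcal/mol for the (methoxycarbonyl)methyl member and 27.7 kcal/mol for the oxazol-2-yl member. By those values the oxazol-2-yl member has the lower barrier.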